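I begin with what the forecaster could see. It had the structures, the bonds that change, the level and the medium. It had no number of the calculation. Here is the step as drawn: `[H]/[N:3]=[CH:6]/[C:1](O)=[CH:9]/N.[H][H]>>N[CH2:9]/[C:1](O)=[CH:6]\[NH2:3]`. Partner A is `[H][H]`, which bears Ha and Hb, and partner B is `[H]/[N:3]=[CH:6]/[C:1](O)=[CH:9]/N`, which bears C1, N3, C6 and C9.

I read the labels. N3 carries a double bond to C6. C6 is joined to C1. C1 bears the hydroxyl group and a double bond to C9. C9 bears the amino group. That makes a chain of four atoms, with N3 and C9 at its ends. Each end takes one hydrogen of partner A. Hb goes to C9, and Ha goes to N3. Two bonds form, C9-Hb and N3-Ha. One bond breaks, Ha-Hb. C6-C1 rises to a double bond. C6-N3 drops to a single bond. C1-C9 drops to a single bond. The reacting atoms make a ring of six atoms at the transition state: Ha, Hb, C9, C1, C6 and N3.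

The forecaster reasoned that dihydrogen would be a poor partner, its bond being strong, short and nonpolar. It thought the substituents would help somewhat. It expected a push-pull polarization, with N3 the more basic end, and it mistakenly took C9 to be made nucleophilic by the amino group, which in fact pushes electron density onto C1 and N3. The forecaster argued that such polarization should lower the barrier, but that an uncatalysed addition of dihydrogen would stay demanding. The forecaster reasoned that the hydrogen-hydrogen bond would have to stretch before the new bonds gained strength. It expected N3-Ha to be the further advanced bond, since N3 should be the more electronegative and basic atom. It expected C9-Hb to be the less advanced one, at a softer site. The forecaster concluded that the transition state would be central, with the hydrogen-hydrogen bond stretched but unbroken.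

Now I turn to the calculation. Energies are given in electronic energy at ωB97M-V/def2-TZVP//B3LYP-D3(BJ)/def2-SVP in the gas phase, unless something else is named, and a barrier is counted from the separated molecules.

I start with the orbitals. I pair the occupied level of one partner with the empty level of the other. One pairing has the HOMO of partner B at -5.0 eV at B3LYP-D3(BJ)/def2-SVP and the LUMO of partner A at 1.9 eV at B3LYP-D3(BJ)/def2-SVP. The reverse pairing has the HOMO of partner A at -11.6 eV at B3LYP-D3(BJ)/def2-SVP and the LUMO of partner B at -0.5 eV at B3LYP-D3(BJ)/def2-SVP. The gap from the HOMO of partner B to the LUMO of partner A at B3LYP-D3(BJ)/def2-SVP, 7.0 eV, is smaller than the gap from the HOMO of partner A to the LUMO of partner B at B3LYP-D3(BJ)/def2-SVP, 11.1 eV.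

What does it cost to bring the two partners into the shape of the saddle point, and what do they give back there? The 17.0 kcal/mol of electronic energy to distort partner A, the 25.8 kcal/mol of electronic energy to distort partner B and the electronic interaction energy of -9.0 kcal/mol between them add up to the barrier of 33.8 kcal/mol in electronic energy above the separated molecules at B3LYP-D3(BJ)/def2-SVP in the gas phase.

Now the height of the step across the levels. The barrier in electronic energy above the separated molecules in the gas phase, always with the saddle point and the minima on both sides as optimised at B3LYP-D3(BJ)/def2-SVP, comes to 33.8 kcal/mol at B3LYP-D3(BJ)/def2-SVP, 40.5 kcal/mol at M06-2X/def2-TZVP and 39.4 kcal/mol at ωB97M-V/def2-TZVP. The blind forecast of 38.0 kcal/mol for the barrier in electronic energy above the separated molecules at ωB97M-V/def2-TZVP//B3LYP-D3(BJ)/def2-SVP in the gas phase lies 1.4 kcal/mol under the calculated value and counts as a hit.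

And the shape of the path? The path has a single stage.

Next I take the new bond at C9. The finished bond comes to a C9-Hb distance of 1.11 Å at the product end of the path. The partial bond shows a C9-Hb distance of 1.83 Å at the transition state. The forecast of 1.55 Å for C9-Hb is 0.28 Å shorter than the calculated value.

The nitrogen end comes next, with an N3-Ha distance of 1.02 Å at the product end of the path for the finished bond. Its partial bond shows an N3-Ha distance of 1.29 Å at the transition state. The forecast of 1.35 Å for N3-Ha is 0.06 Å longer than the calculated value and counts as a hit.

The breaking bond starts from an Ha-Hb distance of 0.77 Å at the reactant end of the path. The saddle-point structure has an Ha-Hb distance of 1.02 Å at the transition state.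

Lengths are one measure, and I want a second. By bond order is meant the Wiberg bond order in the IAO basis, by charge the IAO charge, at B3LYP-D3(BJ)/def2-SVP. The three bonds in play show a C9-Hb bond order of 0.29 at the transition state, an N3-Ha bond order of 0.49 and an Ha-Hb bond order of 0.44. The chain of heavy atoms shows a C6-N3 bond order of 1.41, a C6-C1 bond order of 1.43 and a C1-C9 bond order of 1.28.

How far has each bond come? C9-Hb stands at 31% of its change in bond order. N3-Ha stands at 52% of its change in bond order, and Ha-Hb stands at 55% of its change in bond order. At the transition state, C9-Hb is less advanced than Ha-Hb, and at the transition state, Ha-Hb and N3-Ha are about equally far along. The step has a synchronicity of 0.84 at the transition state. On average the three forming and breaking bonds stand at 46% of their change in bond order at the transition state. The blind forecast that the transition state would be central holds: this is a central transition state.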